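Which bonds change in the reaction `[CH:5]#[N+:6][CH2-:7].CC[C:1](C(=O)OC)=[CH2:2]>>CC[C@@:1]1(C(=O)OC)[CH2:7][N:6]=[CH:5][CH2:2]1`, and how high is its barrier?

Two bonds have to be made, C5-C2 and C7-C1, and no bond breaks as drawn. C2-C1, the alkene double bond of `C=C(CC)C(=O)OC`, drops to a single bond. N6-C7 is drawn as a single bond on both sides of the reaction.

Start with the partners. `[CH:5]#[N+:6][CH2-:7]` is the parent nitrile ylide, a chain of three heavy atoms. C5 carries one hydrogen and stands at one end, N6 bears the formal positive charge in the middle, and C7 is a methylene carbon with the formal negative charge at the other end. So the two ends of this chain, C5 and C7, are the atoms that take up the new bonds. In `[CH2:2]=[C:1](CC)C(=O)OC`, C2 is a terminal methylene carbon, and C1 carries an ethyl group and a methyl ester group. These two groups appear unchanged on C1 in the product.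

The labels fix the orientation: C7 joins the substituted carbon C1, and C5 joins the terminal carbon C2. Going round the product `CC[C@:1]1(C(=O)OC)[CH2:2][CH:5]=[N:6][CH2:7]1` gives C1, C7, N6, C5, C2 and back to C1, a five-membered ring with three atoms from the ylide and two from the alkene. The carbon-nitrogen triple bond of the ylide appears as the carbon-nitrogen double bond of a cyclic imine, and both formal charges are gone. C5 keeps its hydrogen and has three neighbours in the ring product: that hydrogen, N6 and C2. C7 and C2 are now ring methylene groups. C1 has four carbon neighbours and is a stereocentre in the product as drawn. In the transition state of this step the ester carbonyl group is s-cis to the reacting C2-C1 double bond.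

What remains is the height of the barrier.

No structure was relaxed in a solvent: each number there rests on single points at the gas-phase geometries and is set against the gas phase; energies are electronic, at B3LYP-D3(BJ)/def2-SVP, the barrier counted from the complex of the two partners; 0.5 kcal/mol or less counts as about the same.

For this step the calculation gives a barrier of 4.2 kcal/mol in the gas phase.

In acetonitrile the conductor-like model lowers the barrier by 0.3 kcal/mol and SMD raises it by 0.2 kcal/mol: both count as about the same as in the gas phase.

In toluene the conductor-like model lowers the barrier by 0.1 kcal/mol and SMD leaves it unchanged to the tenth of a kcal/mol: both count as about the same as in the gas phase.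

In the conductor-like model the barrier comes out about the same in acetonitrile and in toluene: 0.2 kcal/mol apart.

The charges are IAO charges.

The labelled atoms are C5, N6 and C7 of the ylide and C1 and C2 of the alkene: C5-C2 and C7-C1 are the new bonds, and C2-C1 drops to a single bond.

At the transition state the labelled atoms bear 0.12 e less charge, signs aside, than at the reactant end of the path.

Take 100 steps computed alike whose labelled atoms bear over 0.10 e less charge, signs aside, at the transition state: acetonitrile in the conductor-like model lowers the barrier in 31 of them, leaves it about the same in 36 and raises it in 33; this step is among the 36 with about the same barrier; in SMD acetonitrile leaves this step's barrier about the same.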